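Take `CO[C:6](=[CH2:2])[O:4][CH2:1][C:5](c1ccco1)=[CH2:8]>>CO[C:6]([CH2:2][CH2:8][C:5](c1ccco1)=[CH2:1])=[O:4]`: the bond to make is C2-C8 and the bond to break is O4-C1. Read the left side atom by atom. C6 carries a methoxy group, the oxygen O4 and a double bond to the methylene end C2. O4 leads on to the methylene carbon C1, C1 is joined to C5, and C5 carries a furan ring and a double bond to another methylene end, C8. Follow the chain from end to end: C2, C6, O4, C1, C5, C8, six atoms in a row. The new bond joins the two ends of that chain, and the bond that is lost is the one in the middle of it.

Now the right side. C6 has become the carbon of an ester group: C6-O4 rises to a double bond, the methoxy group stays where it was, and C2-C6 drops to a single bond. C5 still carries the furan ring, but its double bond now runs to C1: C1-C5 rises to a double bond and C5-C8 drops to a single bond. C2 and C8 end up as two methylene groups in a row, between the ester group and the alkene carbon C5. Nothing leaves and nothing comes in, so the product is an isomer of the starting material. For a synthetic chemist the trade is plain: a carbon-oxygen link goes and a carbon-carbon link comes. At the saddle point the reacting atoms form a ring of six atoms, in a boat shape. How high is the barrier to this shift?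

No structure was relaxed in a solvent: each number there rests on single points at the gas-phase geometries and is set against the gas phase; energies are electronic, at B3LYP-D3(BJ)/def2-SVP, the barrier counted from the minimum at the reactant end of the path; 0.5 kcal/mol or less counts as about the same. The calculation gives this rearrangement a barrier of 20.7 kcal/mol in the gas phase. The methoxy group on C6 takes no part in the bond changes. For acetonitrile, the conductor-like model lowers the barrier by 0.1 kcal/mol; SMD lowers it by 0.2 kcal/mol: both count as about the same as in the gas phase. The furan ring on C5 has no bond among the changes either. For toluene, the conductor-like model leaves the barrier unchanged to the tenth of a kcal/mol; SMD lowers it by 0.4 kcal/mol: both count as about the same as in the gas phase. Acetonitrile and toluene leave the barrier about where the other does, 0.1 kcal/mol apart, both in the conductor-like model. By charge is meant the IAO charge. The labelled atoms are the methylene carbons C1, C2 and C8, the furan-bearing carbon C5, the carbon C6 that carries the methoxy group, and the oxygen O4 between C6 and C1; at them C2-C8 forms, O4-C1 breaks, C6-O4 and C1-C5 rise to double bonds, and C2-C6 and C5-C8 drop to single bonds. At the transition state the labelled atoms bear about as much charge, signs aside, as at the reactant end of the path. Take 100 steps computed alike whose labelled atoms bear about as much charge, signs aside, at the transition state: acetonitrile in the conductor-like model lowers the barrier in 51 of them, leaves it about the same in 33 and raises it in 16; this step is among the 33 with about the same barrier; in SMD acetonitrile leaves this step's barrier about the same.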